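Look at `C[Si](C)(C)/[CH:3]=[CH:6]/[O:5][CH2:2]/[CH:4]=[CH:9]/C` and read off what sits where. C3 carries the trimethylsilyl group and is drawn with a double bond to C6. C6 is bonded to the ether oxygen O5, and O5 to the methylene carbon C2. From C2 the chain runs to C4, which is drawn with a double bond to C9, and C9 bears a methyl group. The product is `C[Si](C)(C)[C@H:3]([C@@H:9](C)[CH:4]=[CH2:2])[CH:6]=[O:5]`. What has to happen to get there? C3-C9 forms and O5-C2 breaks. In the drawing C6-O5 rises to a double bond, C2-C4 rises to a double bond, C3-C6 drops to a single bond and C4-C9 drops to a single bond. At the transition state the reacting atoms form a ring of six atoms, a chair.

What would one expect from the structures alone? The forecaster reasoned that the two sigma bonds and the two pi bonds would shift in a single concerted stage. The forecaster argued that the carbon-carbon bond should form before the ether bond breaks, because it thought the ether bond comparatively strong and its cleavage helped by the growing carbonyl only once the new bond is partly made. It reasoned that the silyl group would make C3 a good nucleophilic end and so reinforce that sequence. The forecaster thought that silicon and the ether oxygen should bring the barrier down somewhat from that of a plain allyl vinyl ether (mistakenly in the case of the oxygen, which the plain ether has too), and that the methyl group on C9 should matter little to it. The forecaster judged that the gain from making a carbonyl would not shift the transition state away from the central region.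

Now walk the path with me. Two conventions to begin with: what follows is electronic energy at B3LYP-D3(BJ)/def2-SVP in the gas phase wherever nothing else is named, with each barrier counted from the minimum at the reactant end of the path, and bond orders are Wiberg bond orders in the IAO basis.

Where do the two sigma bonds stand on the way up? Keep your eye on the gap between the two carbon ends and on the ether link: at 26% of the stretch of the path in which the bonds change the electronic energy at B3LYP-D3(BJ)/def2-SVP in the gas phase is 25.3 kcal/mol above the minimum at the reactant end of the path, with C3-C9 at 2.52 Å (bond order 0.16), O5-C2 at 1.82 Å (0.58).

How high is the top? For the summit the calculation gives a 27.7 kcal/mol barrier in electronic energy above the minimum at the reactant end of the path at B3LYP-D3(BJ)/def2-SVP in the gas phase. A single-point energy on the same geometry yields a 33.8 kcal/mol barrier in electronic energy above the minimum at the reactant end of the path at ωB97M-V/def2-TZVP//B3LYP-D3(BJ)/def2-SVP in the gas phase. On the height, the blind forecast of 28.0 kcal/mol for the barrier in electronic energy above the minimum at the reactant end of the path at B3LYP-D3(BJ)/def2-SVP in the gas phase came out 0.3 kcal/mol too high, which counts as a hit.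

And where on the path does that summit lie? The transition state comes at 40% of the stretch of the path in which the bonds change. Regarding its position: the blind forecast that the transition state would be central holds: judged by how far the bond changes have come, the transition state is central.

Which of the two bonds has moved on by then? At the transition state, O5-C2 is further along than C3-C9. The halfway marks give you the same question in another form: O5-C2 reaches half of its change at 34% of the stretch of the path in which the bonds change, while C3-C9 reaches half of its change at 55% of that stretch. The blind forecast that C3-C9 would change before O5-C2 along the path does not hold: along the path C3-C9 lags behind O5-C2.

Now pass the summit and look again at the same two distances on the product side: at 77% of the stretch of the path in which the bonds change the electronic energy at B3LYP-D3(BJ)/def2-SVP in the gas phase is 15.5 kcal/mol above the minimum at the reactant end of the path, with C3-C9 at 1.96 Å (bond order 0.73), O5-C2 at 2.36 Å (0.08).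

One question is left, namely how many stages the path has. As to that, the blind forecast that the path would run in one stage holds: along the path the bonds change in one stage.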